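`COc1ccccc1[C@H:2](C)[c:3]1[n:4][o:8][c:1](=O)[o:9]1`

I start at the stereocentre. C2 carries a methyl group, a hydrogen and an aryl ring with a methoxy group. Its remaining bond goes to C3. C3 is a ring atom, flanked by N4 and O9. O8 stands next to N4. C1 sits between O8 and O9 and bears a carbonyl oxygen. The ring is five-membered. That is all the drawing of the reactant tells me, so I write out the step: `COc1ccccc1[C@H:2](C)[c:3]1[n:4][o:8][c:1](=O)[o:9]1>>COc1ccccc1[C@H:2](C)[N:4]=[C:3]=[O:9].O=[C:1]=[O:8]`. As drawn, from left to right, this step is a loss of carbon dioxide from a dioxazolone to an isocyanate (the Lossen type).

I read the bonds off that line. C2-N4 forms. C2-C3, N4-O8 and C1-O9 break. C1 leaves with O8 and its carbonyl oxygen as carbon dioxide. C3 keeps N4 and O9 in the isocyanate.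

Now the forecaster's reasoning, before any number. The forecaster reasoned that N4-O8 and C1-O9 were the weak links of the ring. It expected both to stretch ahead of the transition state with C2-C3 still intact. Only past the barrier would C2 shift from C3 to N4, as a second stage of the path. The transition state should then come early. The forecaster thought that warming would be enough for this ring, and that the migrating group would help.

Enough reading. I fix my terms. Barriers are counted from the minimum at the reactant end of the path; unless something else is named they are given in electronic energy, in the gas phase, at B3LYP-D3(BJ)/def2-SVP. Also, by bond order is meant the Wiberg bond order in the IAO basis.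

I walk the path now, and I watch C1-O9 and N4-O8. 2% into the stretch of the path in which the bonds change, the electronic energy at B3LYP-D3(BJ)/def2-SVP in the gas phase stands at 7.5 kcal/mol above the minimum at the reactant end of the path; C2-N4 is 2.42 Å long (bond order 0.01), C2-C3 is 1.52 Å long (0.97), N4-O8 is 1.49 Å long (0.92), C1-O9 is 1.54 Å long (0.80).

Where does the transition state lie? The transition state comes at 32% of the stretch of the path in which the bonds change. On position, the blind forecast that the transition state would be early does not hold: judged by how far the bond changes have come, the transition state is central.

How high is the barrier? The calculation gives a 35.8 kcal/mol barrier in electronic energy above the minimum at the reactant end of the path at B3LYP-D3(BJ)/def2-SVP in the gas phase. Beside it stands a 40.6 kcal/mol barrier in electronic energy above the minimum at the reactant end of the path at ωB97M-V/def2-TZVP//B3LYP-D3(BJ)/def2-SVP in the gas phase. The blind forecast of 30.0 kcal/mol for the barrier in electronic energy above the minimum at the reactant end of the path at B3LYP-D3(BJ)/def2-SVP in the gas phase was 5.8 kcal/mol too low.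

Do the bonds change together or one after the other? The blind forecast that C1-O9 would change before C2-C3 along the path holds: along the path C2-C3 lags behind C1-O9. Along the path C2-C3 lags behind N4-O8. Along the path C2-N4 lags behind C1-O9. I want each bond's mark on the path. C1-O9 reaches half of its change at 17% of the stretch of the path in which the bonds change, and N4-O8 reaches half of its change at 26% of that stretch. C2-C3 reaches half of its change at 51% of that stretch, and C2-N4 reaches half of its change at 65% of that stretch. As for the shape of the path, the blind forecast that the path would run in two stages does not hold: the path has a single stage.

Where do C2-N4 and C2-C3 stand at the next point I check? 74% into the stretch of the path in which the bonds change, the electronic energy at B3LYP-D3(BJ)/def2-SVP in the gas phase stands at 2.4 kcal/mol above the minimum at the reactant end of the path; C2-N4 is 1.82 Å long (bond order 0.60), C2-C3 is 1.99 Å long (0.19), N4-O8 is 2.64 Å long (0.00), C1-O9 is 2.50 Å long (0.02). The point at 74% of that stretch is not the path's end: its energy stands 48.9 kcal/mol above the minimum at the product end of the path. The whole step carries a reaction energy in electronic energy between the minima at the two ends of the path at B3LYP-D3(BJ)/def2-SVP in the gas phase that comes to -46.5 kcal/mol.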